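`c1cncc([C:1]2=[CH:3][C@H:5]3O[C@@H:7]2[CH:6]=[CH:4]3)c1`

A pyridine ring sits on C1 of `c1cncc([C:1]2=[CH:3][C@H:5]3O[C@@H:7]2[CH:6]=[CH:4]3)c1`, joined through a ring carbon two bonds from the ring nitrogen, and C1 carries no hydrogen. C3, C4 and C6 each carry one hydrogen. C5 and C7 each carry one hydrogen and the bridging oxygen.

Written out with its labels, the step is `c1cncc([C:1]2=[CH:3][C@H:5]3O[C@@H:7]2[CH:6]=[CH:4]3)c1>>[CH:4]#[CH:6].c1cncc(-[c:1]2[cH:7]o[cH:5][cH:3]2)c1`. As drawn, from left to right, this step is a retro-Diels-Alder loss of an alkyne from a 7-oxanorbornadiene to a furan.

How is the bicyclic skeleton put together? C5 and C7 are the two bridgeheads, and three bridges join them. One is the oxygen atom. One is the two-carbon bridge C1-C3, a double bond with the pyridine ring on C1; C7 is bonded to C1 and C5 to C3. The third is the two-carbon bridge C4-C6, also a double bond, with C7 bonded to C6 and C5 to C4. The drawing therefore holds a six-membered ring of carbon atoms and two five-membered rings that share the oxygen.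

Which bonds break? Two do, C7-C6 and C5-C4, both single bonds from a bridgehead into the bridge that carries only hydrogens. The pyridine ring stands on the other carbon bridge, and neither of its atoms loses a bond to a bridgehead. The two carbon-oxygen bonds at the bridgeheads stay in place.

Which bonds change their order? C4-C6 rises to a triple bond. C7-C1 rises to a double bond, C3-C5 rises to a double bond, and C1-C3 drops to a single bond.

What comes out of it? C4 and C6 leave as acetylene, `C#C`, each with its one hydrogen. The five-membered ring of oxygen, C5, C3, C1 and C7 stays behind as the furan `c1cncc(-[c:1]2[cH:3][cH:5]o[cH:7]2)c1`, its two double bonds now new, with the oxygen between C5 and C7 and the pyridine ring still on C1.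

Both barriers count from the reactant at its lowest located minimum, at B3LYP-D3(BJ)/def2-SVP, with geometries and harmonic frequencies of that level, as an ideal gas at 298.15 K and 1 atm; in this class one molecule passes through the saddle point. A Gibbs free energy of activation adds to the electronic barrier the changes in zero-point energy, thermal enthalpy and, times minus the temperature, entropy. The barrier goes from 37.0 kcal/mol in electronic energy to 33.2 kcal/mol in free energy: by -3.8 kcal/mol. The entropy term alone comes to -1.3 kcal/mol: a single molecule keeps its translation and nearly all its rotation on the way to the saddle point.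

196 reactions of the class are counted: their median correction is -3.8 kcal/mol, and four of five run from -4.4 kcal/mol to -3.0 kcal/mol; here it lies inside that range. Taking 3.8 kcal/mol off the electronic barrier of each of these reactions gave the one in free energy to within 0.8 kcal/mol in at least four cases in five: the margin to keep. Here: 33.2 kcal/mol with the median correction, 33.2 kcal/mol by the calculation: 0.0 kcal/mol apart, inside the margin.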